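How far along its path does the saddle point of this step lie, and where does that stand among steps of its kind: `CC(=O)c1ccc([C:4]2=[C:9](C#N)[C@H:3]3O[C@@H:6]2[CH:1]=[CH:7]3)cc1>>CC(=O)c1ccc([C:4]#[C:9]C#N)cc1.o1[cH:3][cH:7][cH:1][cH:6]1`?

Two bonds have to break, C3-C9 and C6-C4. Those two breaks turn the one reactant into two molecules. As drawn, from left to right, this step is a retro-Diels-Alder loss of an alkyne from a 7-oxanorbornadiene to a furan. Let us go through the reactant atom by atom and keep the labels in view. Its carbon skeleton contains a six-membered ring that runs C3, C9, C4, C6, C1, C7 and back to C3. An oxygen bridges C3 and C6 across that ring, and these two carbons are the bridgeheads. The bridge divides the bicycle into two five-membered rings that share the oxygen and both bridgeheads: one runs through C7 and C1, the other through C9 and C4. The bicycle holds two carbon-carbon double bonds, C4-C9 and C7-C1.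

Now the groups on these atoms. C3, C6, C7 and C1 each carry one hydrogen and no other substituent. C4 and C9 carry no hydrogen. C9 bears the cyano group. C4 bears a phenyl ring, and the ring carbon opposite the point of attachment bears an acetyl group. The double bond C4-C9 therefore has a different group at each end, so the two bonds that break run to two different carbons: C3-C9 ends at the carbon with the cyano group, and C6-C4 ends at the carbon with the aryl ring.

Next, what becomes of each fragment. C4-C9 rises to a triple bond, and that gives the alkyne, with the aryl ring at one end and the cyano group at the other. The acetyl group travels with it on the phenyl ring, untouched. In the other fragment, C3-C7 rises to a double bond, C1-C6 rises to a double bond, and C7-C1 drops to a single bond. The oxygen keeps both of its bonds, to C3 and to C6, and now stands in the five-membered furan ring, which runs through C3, C7, C1 and C6. The four hydrogens stay on the carbons that held them, so the furan carries no substituent at all. The calculation followed a path from the saddle point down to both ends, with the bicycle at one end and the alkyne and furan at the other.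

How far a bond has come means the share that it has made of its change in Wiberg bond order between the path's two ends; energies are electronic, at B3LYP-D3(BJ)/def2-SVP, in the gas phase, counted from the minimum at the reactant end of the path. The barrier comes to 32.8 kcal/mol, the reaction energy to +7.6 kcal/mol. The saddle point in numbers: C3-C9 2.27 Å (bond order 0.31) and C6-C4 2.06 Å (bond order 0.44). The 90 steps of its class, computed alike, have a median of 60% for how far the two breaking bonds have come at the saddle point, and eight of ten lie between 59% and 62%; here it is 60% on the mean: this step lies at that median. These steps split at their median reaction energy, +11.2 kcal/mol: the less uphill half has its saddle points at a median of 60%, the other half at 61%: within a point of each other: in this class the two halves do not part; this step is of the less uphill half. Taken class by class, 87 classes computed alike: the classes' saddle points lie at a median of 27% in the third with the most downhill median reaction energies (-107.9 kcal/mol to -31.5 kcal/mol), 39% in the middle third, 51% in the third at the uphill end (-9.5 kcal/mol to +39.7 kcal/mol); this step's class, at +11.2 kcal/mol, belongs to the last third; for related steps textbooks know this direction, the more downhill the earlier the saddle point, as the Hammond postulate. Eight of ten or more of the steps of this step's class keep within 2 points of its median; allow for as much on a next step of the class. With the geometries unchanged, a better level, ωB97M-V/def2-TZVP, gives this step a barrier of 39.8 kcal/mol and a reaction energy of +13.4 kcal/mol. At ωB97M-V/def2-TZVP the median reaction energy for this step's class would be about +14 kcal/mol in place of +11.2 kcal/mol.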